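`C[CH:8]=[CH2:5].C[C:4](=O)[O:3]O`

Propene carries a methyl group and a hydrogen on C8 of its double bond, and the other end of that bond, C5, is a terminal methylene; in peracetic acid the carbonyl carbon C4 bears a methyl group and the carbonyl oxygen, and its neighbour O3 bears the hydroxyl group of the peroxy unit: `C[CH:8]=[CH2:5].C[C:4](=O)[O:3]O>>C[C:4](=O)[CH2:5][CH:8](C)[O:3]O`. What changes in this step is this: a carbon-carbon bond forms, a carbon-oxygen bond forms, a carbon-oxygen bond breaks and a carbon-carbon double bond becomes a single bond; the class of this step holds steps that start from two molecules, taken from a public data set and computed anew, that share one pattern of such changes with it. In the steps of one class the same bonds change and the same ones share an atom; the members have at most 10 non-hydrogen atoms. The step joins the two molecules at the double bond of propene and parts peracetic acid between C4 and O3, two atoms that share a bond. C4-O3 breaks. C4-C5 forms at the methylene end of the alkene, and O3-C8 forms at the end that carries the methyl group. C8-C5 drops to a single bond. At the saddle point the reacting atoms C4, O3, C8 and C5 form a ring of four atoms. The product, `C[C:4](=O)[CH2:5][CH:8](C)[O:3]O`, is a ketone that also holds a hydroperoxy group: the new C4-C5 bond places the acetyl group on C5, and the new O3-C8 bond gives C8 a hydroperoxy group in addition to its methyl group and its hydrogen. Gas phase, electronic energies, barriers from the separated molecules; the geometries come from B3LYP-D3(BJ)/def2-SVP. From M06-2X/def2-TZVP to ωB97M-V/def2-TZVP this step's barrier goes from 51.0 kcal/mol to 49.2 kcal/mol: by -1.8 kcal/mol. In its class, 179 steps computed alike, the same change comes to -2.8 kcal/mol in the median and to between -4.1 kcal/mol and -1.7 kcal/mol in eight of ten: this step lies inside that span. Take the barrier at M06-2X/def2-TZVP of a next step computed alike and add the median of its class; the barrier at ωB97M-V/def2-TZVP should lie within 1.3 kcal/mol of that: the sum lay that near in eight of ten or more of the steps counted. If nothing is added, this step's barrier at M06-2X/def2-TZVP is 1.8 kcal/mol off the one at ωB97M-V/def2-TZVP; with the median added the sum reads 48.2 kcal/mol and misses by 1.0 kcal/mol: within the allowance. This step is one of the 179 steps counted.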